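When people quote "the barrier" for this step, which number do they actually mean?

Let's begin with the drawing: `c12ccc(cc1[C@@H](c1ccc(cc1)Cl)[C@@H](O2)[C:3](=O)[O-:8])C(C)C.C[CH2:4][Br:6]>>O1[C@@H]([C:3](=O)[O:8][CH2:4]C)[C@H](c2ccc(cc2)Cl)c2c1ccc(c2)C(C)C.[Br-:6]`. On the left, O8 carries the negative charge of the carboxylate group, whose carbon C3 sits on the ring carbon bearing the ring oxygen. The other ring neighbour of that carbon bears the chlorophenyl group. C4 is the methylene carbon of the bromoethane, bonded to a methyl group and to Br6. On the right, O8-C4 is a new bond, C4-Br6 is lost, and Br6 stands as a bromide ion beside the ethyl ester.

As drawn, the step is a substitution of halide by a carboxylate.

Two questions are open. How high is the saddle point of this step, and how does that number change with the kind of energy and with the zero of the count?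

For this step, counting starts at the separated molecules, with gas-phase electronic energy, if nothing else is said. Both geometries and energies come from a neural network potential named OrbMol v2.

Take the bare figure for the saddle point first: this step has a barrier that comes to 3.9 kcal/mol in electronic energy above the separate molecules. The path was followed from one starting conformer.

Now the kind of energy. The treatment of low modes after Grimme gives each vibration an entropy between that of a harmonic oscillator and that of a free rotor, the softer the vibration the closer to the rotor, while zero-point energy and enthalpy stay harmonic. For the same saddle point the calculation then has a barrier that comes to 16.5 kcal/mol in free energy (low modes after Grimme, at 298 K and 1 atm) above the separated molecules. The barrier counted from the separated molecules rises by 12.6 kcal/mol when free energy is used instead of electronic energy.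

Now the zero: from where is a barrier counted when two partners meet, from the two molecules apart or from the pair in contact? The second count gives a barrier that comes to 16.3 kcal/mol in electronic energy above the partners' complex. The electronic barrier is 12.4 kcal/mol higher from the partners' complex than from the isolated molecules. The remaining figure of the four is a barrier that comes to 16.8 kcal/mol in free energy above the complex of both partners. The potential aims to copy ωB97M-V with def2-TZVPD.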